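Notes for later. Reactant end of the path: two partners, every bond still as drawn on the left. One partner is the sulfide `C[S:4]CC1CCC1`. Its sulfur, S4, carries a methyl group on one side and a methylene on the other, and that methylene leads on to a saturated ring. The ring is a cyclobutane, four carbons, and it stays intact on both sides of the arrow. The other partner is `COC(=O)[CH2:5][Br:1]`, a methyl ester whose carbon C5 stands between the carbonyl carbon and Br1 and carries two hydrogens.

The whole step as drawn, with labels on the reacting atoms: `C[S:4]CC1CCC1.COC(=O)[CH2:5][Br:1]>>COC(=O)[CH2:5][S@@+:4](C)CC1CCC1.[Br-:1]`. As drawn, from left to right, this step is a bimolecular alkylation of a sulfide by an alkyl halide to a sulfonium salt.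

Reading off both sides, two bonds change: S4-C5 forms and C5-Br1 breaks. The methyl group and the ring-bearing methylene stay on S4, so the right side has a sulfur with three carbon neighbours and a formal plus charge. Br1 ends up as a free bromide with a formal minus charge. The ester group is untouched as drawn. The charges balance: neutral on the left, a cation and an anion on the right.

Conventions for these notes: what follows is electronic energy at B3LYP-D3(BJ)/ma-def2-SVP (with p functions on hydrogen) in a conductor-like polarizable continuum model of acetonitrile wherever nothing else is named, with each barrier counted from the complex of the two partners; the geometries were optimised in that medium too. The bond orders are of Wiberg's kind, in the IAO basis and the charges are IAO charges.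

Where does the transition state lie? The transition state lies at 47% of the stretch of the path in which the bonds change. Take the three atoms S4, C5 and Br1 at that spot: 47% into the stretch of the path in which the bonds change, the electronic energy at B3LYP-D3(BJ)/ma-def2-SVP (with p functions on hydrogen) in a conductor-like polarizable continuum model of acetonitrile stands at 11.6 kcal/mol above the complex of the two partners; S4-C5 is 2.45 Å long (bond order 0.39), C5-Br1 is 2.49 Å long (0.45).

How high is that climb? The climb comes out as an 11.6 kcal/mol barrier in electronic energy above the complex of the two partners at B3LYP-D3(BJ)/ma-def2-SVP (with p functions on hydrogen) in a conductor-like polarizable continuum model of acetonitrile. Right beside it stands an 18.5 kcal/mol barrier in electronic energy above the complex of the two partners at ωB97M-V/def2-TZVP//B3LYP-D3(BJ)/ma-def2-SVP (with p functions on hydrogen) in a conductor-like polarizable continuum model of acetonitrile.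

How far has the bond change come at the transition state? The two forming and breaking bonds have made 47% of their change in bond order at the transition state, on average: by that measure (under 40% early, over 60% late) it is central; where it lies on the way, in per cent of the stretch, is another measure. The path has a single stage.

Next, S4-C5 and C5-Br1 again: 95% into the stretch of the path in which the bonds change, the electronic energy at B3LYP-D3(BJ)/ma-def2-SVP (with p functions on hydrogen) in a conductor-like polarizable continuum model of acetonitrile stands at 1.2 kcal/mol below the complex of the two partners; S4-C5 is 1.96 Å long (bond order 0.86), C5-Br1 is 2.94 Å long (0.06). The point at 95% of that stretch is not the path's end: its energy stands 6.3 kcal/mol above the minimum at the product end of the path. The calculation gives a -7.5 kcal/mol reaction energy in electronic energy between the minima at the two ends of the path at B3LYP-D3(BJ)/ma-def2-SVP (with p functions on hydrogen) in a conductor-like polarizable continuum model of acetonitrile.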